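`N#Cc1cccc([C@H:2]2[CH:8]=[CH:3][CH2:4][N:9]=[N:1]2)c1>>N#Cc1cccc(/[CH:2]=[CH:8]/[CH:3]=[CH2:4])c1.[N:9]#[N:1]`

`C[C@H:2]1[CH:8]=[CH:3][CH2:4][N:9]=[N:1]1>>C/[CH:2]=[CH:8]/[CH:3]=[CH2:4].[N:9]#[N:1]`

One class holds both reactions shown: taken from left to right as drawn, either one is a retro-Diels-Alder loss of dinitrogen from a 3,6-dihydropyridazine to a diene.

A single group tells the two structures apart: C2 bears a 3-cyanophenyl ring in the 3-cyanophenyl member and a methyl group in the methyl member. On the left-hand side of each reaction stands one molecule, a six-membered ring closed by C2, C8, C3, C4, N9 and N1, with double bonds at C8-C3 and N9-N1. On the right-hand side stand two molecules: an open chain of the four carbons C2, C8, C3 and C4, and dinitrogen, made up of N9 and N1. The drawn changes are the same in both members. The bonds C2-N1 and C4-N9 break, which opens the ring and parts the two nitrogens from the carbons. C2-C8 rises to a double bond, C3-C4 rises to a double bond, C8-C3 drops to a single bond, and N9-N1 rises to a triple bond. The changed group sits directly on C2, an atom whose bonds change, on both sides of each reaction: in the ring it is on the carbon bonded to N1, and in the diene on a terminal carbon of the chain, with C4 as the other terminal carbon. In the 3-cyanophenyl member the cyano group stands further off, on the phenyl ring, meta to the carbon attached to C2.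

For both members the reaction energy is taken between the separate, relaxed molecules of the two sides, right-hand side less left-hand side; the same structures, those optimised at B3LYP-D3(BJ)/def2-SVP, are used at both levels; the four reaction energies are electronic energies, computed for the gas phase; reaction energies are ranked with their signs, the more negative being the lower, and not ranked at 1.0 kcal/mol or less apart.

At M06-2X/def2-TZVP the 3-cyanophenyl member shows a reaction energy of -42.5 kcal/mol, the methyl member one of -38.1 kcal/mol; the difference comes to 4.4 kcal/mol, and the lower value belongs to the 3-cyanophenyl member.

At ωB97M-V/def2-TZVP the reaction energy of the 3-cyanophenyl member is -40.8 kcal/mol and that of the methyl member -37.0 kcal/mol; the difference comes to 3.8 kcal/mol, and the lower value belongs to the 3-cyanophenyl member.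

The difference, the methyl member's reaction energy less the 3-cyanophenyl member's, is what a formal exchange would cost or give: the methyl member's reaction forwards together with the 3-cyanophenyl member's backwards.

The 3-cyanophenyl member's reaction energy shifts by +1.7 kcal/mol between M06-2X/def2-TZVP and ωB97M-V/def2-TZVP; the methyl member's shifts by +1.1 kcal/mol: the difference goes from +4.4 kcal/mol to +3.8 kcal/mol, a change of 0.6 kcal/mol.

In this class, where 315 pairs of 253 reactions are counted, one reaction energy shifts by 1.2 kcal/mol and a pair's difference by 0.3 kcal/mol (median sizes); in eight pairs out of ten the difference changes by 0.6 kcal/mol at most; of 227 pairs with a lower member at M06-2X/def2-TZVP, that member is still the lower at ωB97M-V/def2-TZVP in 211, the other one in none, and the call is too close in 16; this pair is part of that count.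

Given a further pair from this class, take the difference as it stands at M06-2X/def2-TZVP and use that value at ωB97M-V/def2-TZVP: eight pairs out of ten stay within 0.6 kcal/mol; in 211 of the 227 ranked pairs the lower member stays the same; one reaction energy alone shifts by 1.2 kcal/mol in the median, at least double the 0.3 kcal/mol of a difference; the accuracy of either level is not what these counts test.

For this pair the rule is off by 0.6 kcal/mol, a miss within the 0.6 kcal/mol that covers eight pairs in ten; and the 3-cyanophenyl member keeps the lower reaction energy from M06-2X/def2-TZVP to ωB97M-V/def2-TZVP.

How often such an estimate holds was counted on some computed cases of the class; for further cases it may hold less often.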